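`C=C[N:7]=[N+:6]=[N-:5].C1CC[C:4](=[CH2:3])C1`

Begin with the ring of five atoms in which the bonds change: three nitrogens, N5, N6 and N7, from the azide `C=C[N:7]=[N+:6]=[N-:5]`, and two carbons, C3 and C4, from the alkene `C1CC[C:4](=[CH2:3])C1`. What do you see on each molecule? N7 carries the vinyl group, N6 stands in the middle, and N5 is the terminal nitrogen. C4 is a carbon of the cyclopentane ring, bonded to two ring neighbours, and C3 is the methylene end of the double bond. Each molecule brings two ends to the ring: N7 and N5 on one side, C3 and C4 on the other. In how many ways can those ends meet? In two, and you tell them apart by which nitrogen takes which carbon.

One way is `C=C[N:7]=[N+:6]=[N-:5].C1CC[C:4](=[CH2:3])C1>>C=C[N:7]1[N:6]=[N:5][CH2:3][C:4]12CCCC2`, the substituted carbon at substituted nitrogen path: N7-C4 forms, and N5-C3 forms. The other way is `C=C[N:7]=[N+:6]=[N-:5].C1CC[C:4](=[CH2:3])C1>>C=C[N:7]1[N:6]=[N:5][C:4]2(CCCC2)[CH2:3]1`, the substituted carbon at terminal nitrogen path: N7-C3 forms, and N5-C4 forms. What do the two share? On both, C4-C3 drops to a single bond, N7-N6 drops to a single bond, and the vinyl group stays on N7. Each product holds two five-membered rings that share C4.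

Three questions are open. How long are the new bonds at each saddle point? How high is each saddle point? And what sets the two saddle points apart?

A word on the quantities ahead: the charges are IAO charges and the bond orders are of Wiberg's kind, in the IAO basis, at B3LYP-D3(BJ)/def2-SVP. Look at the pairing that ties C4 to N7: N7-C4 at the transition state of the substituted carbon at substituted nitrogen path, 2.26 Å, is longer than N5-C3, 2.04 Å. Now the pairing that ties C3 to N7: N7-C3 at the transition state of the substituted carbon at terminal nitrogen path, 2.16 Å, and N5-C4, 2.17 Å, are about the same. How far has the reaction come at these two points? The transition state is early in both paths.

Now the heights, and with them the convention for every energy that comes next: energies are given in electronic energy at ωB97M-V/def2-TZVP//B3LYP-D3(BJ)/def2-SVP in the gas phase, unless something else is named, and a barrier is counted from the separated molecules. With that in hand, how high is each saddle point? In the calculation, from the substituted carbon at substituted nitrogen path to the substituted carbon at terminal nitrogen path the barrier in electronic energy above the separated molecules at ωB97M-V/def2-TZVP//B3LYP-D3(BJ)/def2-SVP in the gas phase goes up by 1.5 kcal/mol, from 20.4 kcal/mol to 21.9 kcal/mol. For the fork as you drew it, the substituted carbon at substituted nitrogen path is favoured over the substituted carbon at terminal nitrogen path, of the paths computed. The same two saddle points also come with a second pair of barriers: the barrier in electronic energy above the separated molecules at B3LYP-D3(BJ)/def2-SVP in the gas phase on the substituted carbon at terminal nitrogen path, 14.8 kcal/mol, is higher than that on the substituted carbon at substituted nitrogen path, 13.6 kcal/mol. And where do the two paths end? Past the saddle points lie the two products, and the reaction energy in electronic energy between the separate, relaxed molecules of the two sides at ωB97M-V/def2-TZVP//B3LYP-D3(BJ)/def2-SVP in the gas phase on the substituted carbon at substituted nitrogen path, -32.4 kcal/mol, is higher than that on the substituted carbon at terminal nitrogen path, -34.6 kcal/mol.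

Now look inside the saddle points, at the atoms of the new bonds, and take the carbons to begin with. On the substituted carbon at substituted nitrogen path you find C4 with a charge of 0.07 e at the transition state of the substituted carbon at substituted nitrogen path and C3 with a charge of -0.29 e. The saddle point of the other path shows C4 with a charge of 0.01 e at the transition state of the substituted carbon at terminal nitrogen path and C3 with a charge of -0.25 e. Then the nitrogens. At the terminal end of the azide, the charge on N5 at the transition state of the substituted carbon at terminal nitrogen path, -0.17 e, is more negative than that at the transition state of the substituted carbon at substituted nitrogen path, -0.14 e. At the nitrogen that carries the vinyl group, the charge on N7 at the transition state of the substituted carbon at substituted nitrogen path, -0.22 e, is more negative than that at the transition state of the substituted carbon at terminal nitrogen path, -0.17 e. Does the charge on N7 at the transition state go along with the barrier here? In this pair the lower barrier in electronic energy above the separated molecules at ωB97M-V/def2-TZVP//B3LYP-D3(BJ)/def2-SVP in the gas phase goes with the more negative charge on N7 at the transition state.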